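Notes to self, groups first, straight off the drawing: `C/[N:3]=[C:2](\C(F)(F)F)[O:4][c:9]1ccc(C=O)cc1>>C[N:3]([C:2](C(F)(F)F)=[O:4])[c:9]1ccc(C=O)cc1`.

As drawn, from left to right, this step is a Chapman rearrangement.

On the left, N3 carries a methyl group and is double-bonded to C2. C2 bears a trifluoromethyl group, and its remaining partner is O4. O4 links C2 to C9, a ring carbon of an aryl group, and the ring has a formyl group para to C9. The reactant is an aryl imidate, with its aryl group on the oxygen. C9 has two ring carbons as neighbours, each with a hydrogen, and O4 as its one partner outside the ring.

On the right stands an amide. N3 has three carbon partners: the methyl carbon, C2 and C9. C2 bears the trifluoromethyl group and is double-bonded to O4, which has no other partner, and that makes the acyl part of the amide a trifluoroacetyl group. The aryl group is on the nitrogen here, and N3 is the partner of C9 outside the ring.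

Reactant and product are isomers, one molecule on each side of the arrow. New on the product side is C9-N3. Gone from it is C9-O4. Between the other two pairs of atoms, the drawing changes the bond type: O4-C2 rises to a double bond, and C2-N3 drops to a single bond.

The geometries come from B3LYP-D3(BJ)/def2-SVP and stay the same at both levels; the energies are electronic, in the gas phase; by reaction energy is meant the difference between the reactant and the product, each at its lowest located minimum. This step's reaction energy is -20.3 kcal/mol at B3LYP-D3(BJ)/def2-SVP and -19.7 kcal/mol at B3LYP-D3(BJ)/def2-TZVP; the shift is +0.6 kcal/mol. Among the 151 steps counted for this class, the shift has a median of +1.0 kcal/mol, eight of ten from +0.2 kcal/mol to +1.6 kcal/mol; among those counted, this step lies inside that span. With a further step of this class in hand, the estimate of the reaction energy at B3LYP-D3(BJ)/def2-TZVP is the value at B3LYP-D3(BJ)/def2-SVP plus 1.0 kcal/mol, give or take 0.8 kcal/mol, that span's farthest reach from its median; the margin tells how well the one level can stand in for the other in this class, not how accurate either is. Applied to this step, the rule turns -20.3 kcal/mol into -19.3 kcal/mol (plus 1.0 kcal/mol); at B3LYP-D3(BJ)/def2-TZVP the calculation gives -19.7 kcal/mol; 0.4 kcal/mol apart, inside the margin.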